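Both reactions start from the same partner, `N#Cc1ncco1`: a cyano group on a five-membered ring that holds one oxygen and one nitrogen. Both also bring to that cyano group the same reactive unit: a methylene carbon with a formal negative charge, bonded to a nitrogen with a formal positive charge, and that nitrogen carries a triple bond to a further carbon. The isopropyl member, as drawn, runs `CC(C)[C:2]#[N+:5][CH2-:3].c1coc([C:6]#[N:9])n1>>CC(C)[C:2]1=[N:5][CH2:3][N:9]=[C:6]1c1ncco1`. Two bonds form in each member, C2-C6 and C3-N9. C6-N9 and C2-N5 are each drawn as a triple bond on the left and as a double bond on the right. The product has gained a second five-membered ring.

What differs? One group, and its place has to be pinned down. In `[CH2-:3][N+:5]#[C:2]C(C)C` C2 bears the isopropyl group; in `[CH2-:3][N+:5]#[C:2]COC` C2 bears the methoxymethyl group. The change therefore sits directly on an atom that gains a bond. C2 is one end of C2-C6, and N5 stands between C2 and C3, the atom that starts the other new bond.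

That leaves several things to establish. Does a change on C2 touch the barrier at all? If it does, does anything show at C2-C6, at C3-N9, or at neither? And does the step end at the same energy?

The barrier has to be known before anything else. Unless something else is named, barriers are counted from the separated molecules and given in electronic energy, in the gas phase, at ωB97M-V/def2-TZVP//B3LYP-D3(BJ)/def2-SVP. In the calculation, going from the isopropyl member to the methoxymethyl member raises the barrier in electronic energy above the separated molecules at ωB97M-V/def2-TZVP//B3LYP-D3(BJ)/def2-SVP in the gas phase by 1.5 kcal/mol, from 0.4 kcal/mol to 1.9 kcal/mol.

A barrier alone leaves open where in the structures the difference sits, and each saddle point has to be inspected on its own terms. By bond order is meant the Wiberg bond order in the IAO basis, by charge the IAO charge, at B3LYP-D3(BJ)/def2-SVP. Where does each saddle point lie along its path? Here, the transition state is early in both members.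

The bond to ask about next is C2-C6, which starts at the atom carrying the group. How far has it come in each member, and what charge do C2 and C6 carry? Then C3-N9: how far has it come, and what sits on C3 and N9? And how evenly do the two bonds change? For the optimised structures, the two members are about the same in the mean share of their change in bond order that the two forming bonds have made, the charge on C2, the charge on C3, the charge on C6, the charge on N9 and the synchronicity, all at the transition state.

What remains open is the end of the step. Where do the two products lie relative to their starting molecules? The reaction energy in electronic energy between the separate, relaxed molecules of the two sides at ωB97M-V/def2-TZVP//B3LYP-D3(BJ)/def2-SVP in the gas phase for the isopropyl member, -73.6 kcal/mol, is lower than that for the methoxymethyl member, -70.3 kcal/mol.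

A sceptic has one question left: what does the same pair of saddle points give at the level used for the geometries? The barrier in electronic energy above the separated molecules at B3LYP-D3(BJ)/def2-SVP in the gas phase for the methoxymethyl member, -1.4 kcal/mol, is higher than that for the isopropyl member, -2.7 kcal/mol.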